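`CO[NH2+:1]/[C:9](=C\F)[O-:8].[OH2:3]`

Two bonds to make, H1-O3 and O8-H3, and two to break, H1-N1 and O3-H3, all in `CO[NH2+:1]/[C:9](=C\F)[O-:8].[OH2:3]>>CO[NH:1]/[C:9](=C\F)[OH:8].[OH2:3]`.

As drawn, from left to right, this step is a proton transfer step of an addition of a nitrogen nucleophile to a heterocumulene (the proton moves in the zwitterion over one relay molecule).

Reading the left side: in `CO[NH2+:1]/[C:9]([O-:8])=C\F`, N1 carries the methoxy group, H1, a second hydrogen and a formal positive charge, and O8 on C9 carries a formal negative charge. C9 also holds N1 and a double bond to a carbon bearing fluorine. The partner is one water, `[OH2:3]`, with O3 carrying H3. On the right stands `CO[NH:1]/[C:9]([OH:8])=C\F`, with no formal charges, N1 down to one hydrogen and the former H3 on O8, next to a water, `[OH2:3]`, that holds H1. So two hydrogens move: H1 from N1 to O3, and H3 from O3 to O8. N1 and O8 stay on C9 on both sides of the arrow, and the methoxy group and the fluorinated carbon are drawn alike left and right.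

Ground rules for myself: unless something else is named, barriers are counted from the complex of the two partners and given in electronic energy, in a conductor-like polarizable continuum model of water, at B3LYP-D3(BJ)/ma-def2-SVP (with p functions on hydrogen); the geometries were optimised in that medium too. Likewise, by bond order is meant the Wiberg bond order in the IAO basis.

Start with H1 and H3 and the four bonds that hold them: at 1% of the stretch of the path in which the bonds change, the electronic energy at B3LYP-D3(BJ)/ma-def2-SVP (with p functions on hydrogen) in a conductor-like polarizable continuum model of water is 0.8 kcal/mol above the complex of the two partners, with H1-O3 at 1.68 Å (bond order 0.14), O8-H3 at 1.63 Å (0.15), H1-N1 at 1.06 Å (0.74), O3-H3 at 1.00 Å (0.72).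

Where does the transition state lie? The transition state comes at 35% of the stretch of the path in which the bonds change.

Back to H1 and H3 at that place: at 35% of the stretch of the path in which the bonds change, the electronic energy at B3LYP-D3(BJ)/ma-def2-SVP (with p functions on hydrogen) in a conductor-like polarizable continuum model of water is 7.9 kcal/mol above the complex of the two partners, with H1-O3 at 1.23 Å (bond order 0.42), O8-H3 at 1.29 Å (0.37), H1-N1 at 1.30 Å (0.46), O3-H3 at 1.15 Å (0.50).

How high is the climb to it? The calculation gives a barrier of 7.9 kcal/mol above the complex of the two partners, in electronic energy at B3LYP-D3(BJ)/ma-def2-SVP (with p functions on hydrogen) in a conductor-like polarizable continuum model of water. Right beside it stands a barrier of 8.9 kcal/mol above the complex of the two partners, in electronic energy at ωB97M-V/def2-TZVP//B3LYP-D3(BJ)/ma-def2-SVP (with p functions on hydrogen) in a conductor-like polarizable continuum model of water.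

And how far have the bonds come at that point, on the scale of bond order? At the transition state the four forming and breaking bonds stand, on average, at 42% of their change in bond order; under 40% counts as early and over 60% as late, so it is central; the per cent of the stretch measures something else, the place on the way.

H1 is the hydrogen on its way from N1 to O3: how do its two bonds compare at the transition state? At the transition state, H1-O3 and H1-N1 are about equally far along.

And H3, going from O3 to O8, how do its two bonds compare there? At the transition state, O8-H3 and O3-H3 are about equally far along.

Do the four bonds change together or one after the other? Along the path H1-O3 and O8-H3 change together, along the path O8-H3 and O3-H3 change together, and along the path O3-H3 and H1-N1 change together. Along the path the bonds change in one stage.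

At 35% of the stretch of the path in which the bonds change, the path is not yet at its end: the energy there lies 18.4 kcal/mol above the minimum at the product end of the path. The step comes out at a reaction energy of -10.5 kcal/mol between the minima at the two ends of the path, in electronic energy at B3LYP-D3(BJ)/ma-def2-SVP (with p functions on hydrogen) in a conductor-like polarizable continuum model of water.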